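In `COC[C:2](=[CH2:9])[N-:7][N+:4]#[C:1]C>>COC[C:2]1=[N:7][N:4]=[C:1](C)[CH2:9]1`, C1-C9 forms, the one bond to be made, and no pair of bonded atoms is parted. The step drawn here, read from left to right, is a 1,5-electrocyclisation of an N-vinyl nitrile imine. The reactant is an open chain of five heavy atoms, C1, N4, N7, C2 and C9, with a formal positive charge on N4 and a formal negative charge on N7. C1 carries a methyl group and is joined to N4 by a triple bond. C2 carries a methoxymethyl group and is joined by a double bond to C9, a methylene end. The product is a neutral five-membered ring with the two nitrogen atoms adjacent and C9 as its methylene member. The new bond closes that ring between the two ends of the chain. N7-C2 rises to a double bond. C2-C9 drops to a single bond. C1-N4 drops from a triple to a double bond. Both formal charges are gone on the product side. The geometries, the harmonic frequencies and the energies all come from one level, B3LYP-D3(BJ)/def2-SVP in the gas phase; each reaction energy is the difference between the reactant and the product, each at its lowest located minimum: what the product side has, less what the reactant side has; in this class one molecule becomes another. A correction of +1.5 kcal/mol leads from this step's reaction energy of -39.5 kcal/mol in electronic energy to -38.0 kcal/mol with zero-point energy. The correction is a change in zero-point energy, the energy that every vibration keeps even at absolute zero: no molecule is gained or lost here, so the correction reflects stiffer or softer vibrations, not more or fewer of them. Over 14,077 computed steps of every class in which one molecule becomes another (up to 26 non-hydrogen atoms), the corrections centre on a median of 0.0 kcal/mol, with four in five between -0.9 kcal/mol and +1.8 kcal/mol; for any such step of a class not counted here the electronic reaction energy stands as the estimate; margin 1.8 kcal/mol. For the 133 steps counted in this class alone the correction has a median of +1.5 kcal/mol and spans +1.2 kcal/mol to +1.7 kcal/mol in four cases of five; this step lies inside that range. Knowing the class sharpens the estimate: add 1.5 kcal/mol to the electronic reaction energy of a further step to reach the one with zero-point energy, margin 0.3 kcal/mol, as far as that range reaches from the median; such a margin covers the correction alone and says nothing of how accurate either reaction energy is. Here the rule by the count of molecules leaves -39.5 kcal/mol as it stands, and the calculation gives -38.0 kcal/mol: a gap of 1.5 kcal/mol, inside that rule's margin of 1.8 kcal/mol. With the class's median, -39.5 kcal/mol plus 1.5 kcal/mol, the estimate for this step, -38.0 kcal/mol, meets the computed value to the tenth; here the class's rule comes nearer. This step's electronic reaction energy is better taken from ωB97M-V/def2-TZVP, which on the same geometries gives -50.7 kcal/mol.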